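What sits on the reacting atoms? The diene `[CH2:10]=[CH:6][CH:9]=[CH2:5]` carries nothing but hydrogen on C10, C6, C9 and C5. Its partner `C[N:3](C)/[CH:7]=[CH:2]/C=O` has a double bond C7-C2 with a dimethylamino group, through N3, on C7 and an aldehyde group on C2.

Which bonds must change? C10-C7 forms and C5-C2 forms, so a six-membered carbon ring closes in `C[N:3](C)[C@H:7]1[CH2:10][CH:6]=[CH:9][CH2:5][C@@H:2]1C=O`. C6-C9 rises to a double bond. C10-C6 drops to a single bond, C9-C5 drops to a single bond, and C7-C2 drops to a single bond. In the product the nitrogen stands on a saturated carbon, next to the carbon that bears the aldehyde.

How high would one place the climb from the structures alone? The forecaster reasoned that the amino group pushes electron density through the double bond toward the carbonyl oxygen. It reasoned that this push would lift both frontier orbitals of the alkene, so that the interaction with the plain diene should be weaker than for a simple enal. The forecaster argued that giving up this delocalisation should cost extra on the way up. A polarised transition state was expected to win back a part of that cost.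

What of the energy released? The forecaster thought that trading two pi bonds for two sigma bonds should pay well, but that the lost conjugation between nitrogen and carbonyl should trim the gain.

An energy needs its convention: barriers are counted from the separated molecules; unless something else is named they are given in electronic energy, in the gas phase, at ωB97M-V/def2-TZVP//B3LYP-D3(BJ)/def2-SVP.

For the saddle point, which is endo, the calculation gives a barrier of 26.5 kcal/mol in electronic energy above the separated molecules at ωB97M-V/def2-TZVP//B3LYP-D3(BJ)/def2-SVP in the gas phase. The blind forecast of 27.0 kcal/mol for the barrier in electronic energy above the separated molecules at ωB97M-V/def2-TZVP//B3LYP-D3(BJ)/def2-SVP in the gas phase came out 0.5 kcal/mol too high, which counts as a hit.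

Now the two sides of the equation. The blind forecast of -32.0 kcal/mol for the reaction energy in electronic energy between the separate, relaxed molecules of the two sides at ωB97M-V/def2-TZVP//B3LYP-D3(BJ)/def2-SVP in the gas phase came out 0.7 kcal/mol too high, which counts as a hit.

From where else can the climb be counted? The two partners form a complex on their approach, and from that starting point the same saddle point has a barrier of 29.3 kcal/mol in electronic energy above the complex of the two partners at ωB97M-V/def2-TZVP//B3LYP-D3(BJ)/def2-SVP in the gas phase.

What do other levels make of the same geometries? Side by side, the barrier in electronic energy above the separated molecules in the gas phase, always with the saddle point and the minima on both sides as optimised at B3LYP-D3(BJ)/def2-SVP, comes to 21.0 kcal/mol at B3LYP-D3(BJ)/def2-SVP, 20.2 kcal/mol at B3LYP-D3(BJ)/6-31G(d), 23.5 kcal/mol at M06-2X/6-311+G(d,p), 18.9 kcal/mol at PBE0-D3(BJ)/def2-SVP and 26.5 kcal/mol at ωB97M-V/def2-TZVP.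

Each can be set against the level of the geometry. Set against B3LYP-D3(BJ)/def2-SVP, B3LYP-D3(BJ)/6-31G(d)//B3LYP-D3(BJ)/def2-SVP moves the barrier, counted from the separated molecules, by 0.8 kcal/mol, which counts as about the same, both in electronic energy in the gas phase. Set against B3LYP-D3(BJ)/def2-SVP, M06-2X/6-311+G(d,p)//B3LYP-D3(BJ)/def2-SVP raises the barrier, counted from the separated molecules, by 2.5 kcal/mol, both in electronic energy in the gas phase. Set against B3LYP-D3(BJ)/def2-SVP, PBE0-D3(BJ)/def2-SVP//B3LYP-D3(BJ)/def2-SVP lowers the barrier, counted from the separated molecules, by 2.1 kcal/mol, both in electronic energy in the gas phase.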